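How high is the barrier for this step, `[C@@]1(C(=O)OC)(C)[C@@]2([C@@H]([C@@H](O)C[C@H]([C@@H]2[CH:7]=[O:3])C)C(C)(C1)C)O.O=C([OH:1])[C@H]1[N:10]([C:9]2=[CH:6]CCCC2)CCC1>>[C@H]1(C([O-:1])=O)/[N+:10](CCC1)=[C:9]1\CCCC[C@H:6]1[C@@H:7]([OH:3])[C@@H]1[C@]2(O)[C@@](C)(C(=O)OC)CC(C)(C)[C@@H]2[C@@H](O)C[C@H]1C`, and where does the proton H1 sit at the saddle point?

The forecaster thought of one cyclic event, in which C6 would attack C7 while the acid group would deliver H1 to O3. The forecaster reasoned that the system should avoid a bare negative charge on O3 next to a positive N10. It reasoned that the proton should therefore move substantially along with the new carbon-carbon bond. It argued that O3 would be far more basic than O1, so the proton should sit closer to O3 than to O1 at the saddle. The forecaster expected H1-O1 to be stretched and O3-H1 to be short, with the proton largely transferred but shared.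

For the barrier, two things should help: the acid's pull on the aldehyde and the electron-rich enamine. The forecaster judged that the branched aldehyde beside a fully substituted carbinol carbon would make the approach of the cyclohexene ring harder. It thought that the cyclic arrangement would cost a little order and that separated charge would find poor support. The forecaster weighed these points and concluded with a single figure for the barrier.

Look now at what the structures themselves show. In the reactants, C7 and O3 form the aldehyde group of the substrate, C9 and C6 are the double bond of the enamine, and H1 sits on O1 of the acid group. In the product, C7-C6 and O3-H1 are new bonds and H1-O1 is gone. There C7-O3 and C9-C6 are single bonds and N10-C9 is a double bond, with a positive charge on N10 and a negative charge on O1.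

What happens here is an addition of a proline enamine to an aldehyde.

Now to the calculation itself. The origin of the structures and energies is OrbMol v2, a neural network potential. The zero is the partners' complex, in gas-phase free energy (low modes treated after Grimme, 298 K, 1 atm), unless noted.

This step has a barrier that comes to 20.9 kcal/mol. The blind guess of 15.0 kcal/mol for the barrier ended up 5.9 kcal/mol too low. The step also carries a reaction energy that comes to 8.8 kcal/mol from the first minimum to the last. A single initial conformer lies behind the barrier.

Next, the carbon skeleton. The computed structure has C7-C6 measuring 2.01 Å at the transition state and C7-C6 at 1.58 Å at the product end of the path. Bond orders are Wiberg values, by GFN2-xTB. The new bond shows a bond order of 0.43 for C7-C6 in the transition structure. Beside it stand a bond order of 1.34 for C9-C6, a bond order of 1.38 for N10-C9 and a bond order of 1.39 for C7-O3. The proton's two bonds carry a bond order of 0.69 for H1-O1 and a bond order of 0.15 for O3-H1.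

Now the proton's distances. On the acid side, the computation gives H1-O1 measuring 0.98 Å at the path's reactant end and H1-O1 at 1.03 Å in the transition state. The guess of 1.30 Å for H1-O1 lay 0.27 Å too long. On the aldehyde side, the computed structures have O3-H1 of length 1.00 Å in the path's last minimum and O3-H1 at 1.50 Å at the saddle. The guess of 1.13 Å for O3-H1 came out 0.37 Å too short. The potential imitates ωB97M-V in def2-TZVPD. One shift fitted to DFT on related steps lowered the energy of the saddle point by three tenths of a kcal/mol.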